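`CC(=O)[C:10]1([OH:2])[NH:4][CH:3]1C.[O:1]=[CH2:9]`

The bonds to be made and broken among the named atoms C3, C9, O1, H2, C10 and O2 are read from the reaction as drawn, `CC(=O)[C:10]1([OH:2])[NH:4][CH:3]1C.[O:1]=[CH2:9]>>CC(=O)[C:10](=[O:2])[NH:4][CH:3](C)[CH2:9][OH:1]`. Sorted by what happens to the bonds, this step stands with steps that start from two molecules, from a public data set, recomputed alike, in which likewise a carbon-carbon bond forms, a hydrogen-oxygen bond forms, a carbon-carbon bond breaks, a hydrogen-oxygen bond breaks, a carbon-oxygen single bond becomes a double bond and a carbon-oxygen double bond becomes a single bond. The sorting looks at the changing bonds and at which of them share an atom, at nothing beyond in the molecules; the members hold up to 10 non-hydrogen atoms. The molecule `CC(=O)[C:10]1([OH:2])[NH:4][CH:3]1C` is built on a three-membered ring made up of C10, N4 and C3. Besides its two ring bonds, C10 carries an acetyl group and a hydroxy group, whose oxygen is O2 and whose hydrogen is H2. N4 carries one hydrogen, and C3 carries a methyl group and one hydrogen. The partner `[CH2:9]=[O:1]` is formaldehyde, with O1 doubly bonded to C9 and two hydrogens on C9. C3-C9 forms, joining the ring carbon C3 to the carbon of formaldehyde. O1-H2 forms, and this places the hydroxy hydrogen from C10 on the oxygen of formaldehyde. C3-C10 breaks, which opens the three-membered ring between its two carbons. O2-H2 breaks, C10-O2 rises to a double bond, and C9-O1 drops to a single bond. At the saddle point six of the seven named atoms form a ring, and the other labelled atom lies outside it. In the open chain of `CC(=O)[C:10](=[O:2])[NH:4][CH:3](C)[CH2:9][OH:1]`, C10 now bears the carbonyl oxygen O2, the acetyl group and N4, as an amide carbon; C3 bears N4, the methyl group, one hydrogen and the new C9 neighbour; C9 bears two hydrogens and the hydroxy oxygen O1. C3 and C10 are linked through N4 alone. Counted from the separated molecules: electronic energies, gas phase, geometries from B3LYP-D3(BJ)/def2-SVP throughout. This step's barrier reads 22.0 kcal/mol at B3LYP-D3(BJ)/def2-SVP and 30.3 kcal/mol at ωB97M-V/def2-TZVP, a move by +8.3 kcal/mol. The class's own record, 119 steps computed alike: a median move of +9.9 kcal/mol, eight of ten from +7.4 kcal/mol to +12.7 kcal/mol: this step lies inside that span. What to allow for on a next step of this class computed alike: 2.8 kcal/mol around the barrier at B3LYP-D3(BJ)/def2-SVP with the class's median added, as in eight of ten or more of these steps. Taken as it is, this step's barrier at B3LYP-D3(BJ)/def2-SVP misses the one at ωB97M-V/def2-TZVP by 8.3 kcal/mol; with the median added it reads 31.9 kcal/mol and misses by 1.6 kcal/mol: within the allowance. The 119 steps counted include this step.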